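`CO[C:2]1=[C:4](Cl)[C@@H:3]2CC[C@H:1]1[C:7]2=[O:9]`

Let me look at the ketone. C2 carries a methoxy group, C4 carries a chlorine atom, and these two atoms share the ring double bond. C2 is joined to the bridgehead C1, and C4 to the bridgehead C3. The carbonyl carbon C7, with O9 on it, bridges C1 and C3. A chain of two methylene groups also links C1 and C3. I write the step down: `CO[C:2]1=[C:4](Cl)[C@@H:3]2CC[C@H:1]1[C:7]2=[O:9]>>CO[C:2]1=[CH:1]CC[CH:3]=[C:4]1Cl.[C-:7]#[O+:9]`.

The step drawn here, read from left to right, is a cheletropic loss of carbon monoxide from a cyclic ketone to a diene.

Now I count what changes. Two bonds to C7 break: C3-C7 and C1-C7. C3-C4 rises to a double bond. C2-C1 rises to a double bond. C4-C2 drops to a single bond. C7-O9 rises to a triple bond, and C7 and O9 leave as carbon monoxide. The six-membered ring stays behind as the ring of the product.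

I fix the geometries next. The saddle point and the minima on both sides were optimised at B3LYP-D3(BJ)/def2-SVP. Every other level is a single point on those geometries. I have three questions. How high is the barrier at each level? What reaction energy does each level give? How far does each barrier lie from the one at the geometry's own level?

I need energies now. Unless something else is named, an energy here is an electronic energy at B3LYP-D3(BJ)/def2-SVP in the gas phase, and a barrier is counted from the reactant at its lowest located minimum. I start with the barrier, and the calculation finds a barrier of 35.5 kcal/mol in electronic energy above the reactant at its lowest located minimum at B3LYP-D3(BJ)/def2-SVP in the gas phase. Next on my list, the same saddle point carries a barrier of 33.5 kcal/mol in electronic energy above the reactant at its lowest located minimum at B3LYP/6-31G(d)//B3LYP-D3(BJ)/def2-SVP in the gas phase. Then I take the other basis set and note a barrier of 35.7 kcal/mol in electronic energy above the reactant at its lowest located minimum at B3LYP/def2-SVP//B3LYP-D3(BJ)/def2-SVP in the gas phase. Last on my list, I write down a barrier of 35.7 kcal/mol in electronic energy above the reactant at its lowest located minimum at M06-2X/6-311+G(d,p)//B3LYP-D3(BJ)/def2-SVP in the gas phase.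

Now the product side against the ketone. I begin with a reaction energy in electronic energy between the separate, relaxed molecules of the two sides at B3LYP-D3(BJ)/def2-SVP in the gas phase that comes to 10.0 kcal/mol. Then I note a reaction energy in electronic energy between the separate, relaxed molecules of the two sides at B3LYP/6-31G(d)//B3LYP-D3(BJ)/def2-SVP in the gas phase that comes to 5.3 kcal/mol. Next stands a reaction energy in electronic energy between the separate, relaxed molecules of the two sides at B3LYP/def2-SVP//B3LYP-D3(BJ)/def2-SVP in the gas phase that comes to 5.5 kcal/mol. I close this list with a reaction energy in electronic energy between the separate, relaxed molecules of the two sides at M06-2X/6-311+G(d,p)//B3LYP-D3(BJ)/def2-SVP in the gas phase that comes to 4.8 kcal/mol.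

Now I set the barriers against the geometry's own level, keeping my order. Set against B3LYP-D3(BJ)/def2-SVP, B3LYP/6-31G(d)//B3LYP-D3(BJ)/def2-SVP lowers the barrier, counted from the reactant at its lowest located minimum, by 2.0 kcal/mol, both in electronic energy in the gas phase. I go on to the last name on my list. Set against B3LYP-D3(BJ)/def2-SVP, M06-2X/6-311+G(d,p)//B3LYP-D3(BJ)/def2-SVP moves the barrier, counted from the reactant at its lowest located minimum, by 0.2 kcal/mol, which counts as about the same, both in electronic energy in the gas phase. That leaves the dispersion term. At B3LYP-D3(BJ)/def2-SVP, in electronic energy, the D3(BJ) dispersion term moves the barrier, counted from the reactant at its lowest located minimum, by 0.2 kcal/mol, which counts as about the same.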